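Let us look at what we have on the board, the dimethoxymethyl member as drawn: `COC(OC)[CH2:2][CH2:4][Se@:5](C)=[O:8]>>COC(OC)[CH:2]=[CH2:4].C[Se:5][OH:8]`. C2 carries the dimethoxymethyl group and H2, C4 links C2 to Se5, and Se5 carries a methyl group and O8. In the acetamido member, `CC(=O)N[CH2:2][CH2:4][Se@@:5](C)=[O:8]`, the nitrogen of the acetamido group stands on C2 in that place, and the selenium end is unchanged. The group we vary therefore sits directly on a reacting atom. Reading across the arrow, the H2-O8 bond forms, H2-C2 and C4-Se5 break, C2-C4 rises to a double bond, and Se5-O8 drops to a single bond.

From these structures alone, the forecaster reasoned that the nitrogen lone pair would begin to delocalize into the forming double bond. It reasoned that the alkene would be conjugated through nitrogen to the carbonyl, and that this stabilization would be felt already at the transition state. The forecaster judged that the dimethoxymethyl group would offer no conjugation and only a weak inductive effect. The forecaster concluded that the acetamido member would have the lower barrier by the margin of conjugation over that weak effect.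

Unless something else is named, an energy here is an electronic energy at ωB97M-V/def2-TZVP on geometries from B3LYP-D3(BJ)/def2-SVP in the gas phase, and a barrier is counted from the reactant at its lowest located minimum. On the order of the pair, the blind forecast that the acetamido member would have the lower barrier does not hold: the barrier in electronic energy above the reactant at its lowest located minimum at ωB97M-V/def2-TZVP//B3LYP-D3(BJ)/def2-SVP in the gas phase for the acetamido member, 30.0 kcal/mol, is higher than that for the dimethoxymethyl member, 25.4 kcal/mol. The blind forecast of 2.0 kcal/mol for the gap by which the acetamido member would lie below the other, both barriers taken in electronic energy above the reactant at its lowest located minimum at ωB97M-V/def2-TZVP//B3LYP-D3(BJ)/def2-SVP in the gas phase, came out 6.6 kcal/mol too large. Setting the two members side by side, the barrier in electronic energy above the reactant at its lowest located minimum at ωB97M-V/def2-TZVP//B3LYP-D3(BJ)/def2-SVP in the gas phase of the dimethoxymethyl member lies 4.6 kcal/mol below that of the acetamido member.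

Now we look at each transition state in turn. The bond orders are of Wiberg's kind, in the IAO basis and the charges are IAO charges, at B3LYP-D3(BJ)/def2-SVP. We begin at C2, where the group was changed, with the two bonds to H2. At the transition state of the acetamido member, H2-C2 and H2-O8 are about equally far along, and at the transition state of the dimethoxymethyl member, H2-O8 and H2-C2 are about equally far along. We stay on that carbon for its charge: the charge on C2 at the transition state of the acetamido member, -0.19 e, is more positive than that at the transition state of the dimethoxymethyl member, -0.31 e. For the remaining reacting atoms and bonds, the two members are about the same in the mean share of their change in bond order that the three forming and breaking bonds have made, the charge on H2, the charge on C4, the charge on Se5, the charge on O8 and the synchronicity, all at the transition state. As for the place on the path, the transition state is central in both members.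

We turn next to where the step ends. The reaction energy in electronic energy between the separate, relaxed molecules of the two sides at ωB97M-V/def2-TZVP//B3LYP-D3(BJ)/def2-SVP in the gas phase for the dimethoxymethyl member, 3.9 kcal/mol, is higher than that for the acetamido member, 0.6 kcal/mol. One more comparison goes on the board: the barrier in electronic energy above the reactant at its lowest located minimum at B3LYP-D3(BJ)/def2-SVP in the gas phase for the acetamido member, 22.0 kcal/mol, is higher than that for the dimethoxymethyl member, 19.2 kcal/mol.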